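`O=C[C@@H:5]([C:3](=O)[NH2:4])[CH3:1]`

The forecaster thought at once of a fragmentation of one molecule into three in a single event. It pictured the six atoms H1, C1, C5, C3, N4 and H4 as a ring at the saddle point.

What do the drawn structures say? The reactant is `O=C[C@@H:5]([C:3](=O)[NH2:4])[CH3:1]`. C5 bears the aldehyde group, the methyl carbon C1 and the amide carbon C3. N4 is bonded to C3 and carries H4. H1 is one of the hydrogens on C1. On the product side stand `[CH2:1]=[CH:5]C=O`, `[NH:4]=[C:3]=O` and `[H][H]`. Between the two pictures C1-H1 breaks, C5-C3 breaks, N4-H4 breaks, and H1-H4 forms. C1-C5 rises to a double bond, and C3-N4 rises to a double bond.

How high would the barrier be? The forecaster reasoned that three bonds weaken at once while only one new bond makes up for them. It thought that the aldehyde group would help somewhat through conjugation with the new carbon-carbon double bond. The forecaster judged the bond from an unactivated methyl carbon to hydrogen to be strong, and it reasoned that hydrogen would have to be pushed out of two positions that are not acidic. The barrier was therefore expected to be very large.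

What would the transition state look like? The forecaster expected it to be late. It reasoned that both pi bonds would have to develop before the fragments could part. The forecaster expected H1-H4 to stand close to its final length, only slightly stretched, and it expected N4-H4 to be clearly stretched beyond its length in the reactant.

The energies at B97-D3/def2-mSVP are enthalpies in the gas phase, each side as the set optimised it, the molecules of a side together as one complex: the energies and the saddle point come from the data set of Grambow, Pattanaik and Green, which checked that the motion of the imaginary mode fits the bonds that change and reports no path followed down from the saddle point. Ours, at B3LYP-D3(BJ)/def2-SVP on the set's geometries, are the bond orders (Wiberg, IAO basis), the IAO charges and any energy named at that level.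

What does the ring look like at the saddle point? The calculation gives H1-H4 at 0.89 Å and C1-H1 at 1.50 Å and C5-C3 at 2.54 Å and N4-H4 at 1.41 Å at the transition state. As reference values the calculation gives a C1-H1 distance of 1.10 Å in the reactant and an N4-H4 distance of 1.01 Å. For the carbon-carbon bond the calculation gives a C5-C3 distance of 1.53 Å. The new bond has an H1-H4 distance of 0.75 Å in the products' complex.

How far has each bond changed in this one picture? In bond order: C5-C3 stands at 82% of its change in bond order at the transition state, and H1-H4 stands at 50% of its change in bond order. For the other pair: C1-H1 stands at 62% of its change in bond order, and N4-H4 stands at 63% of its change in bond order. On these two: at the transition state, N4-H4 and C1-H1 are about equally far along. On the carbon-carbon bond and the new bond: C5-C3 is further along than H1-H4 at the transition state. Over the whole ring, the four forming and breaking bonds have made 64% of their change in bond order on average at the transition state. The calculation also gives a synchronicity of 0.91 at the transition state.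

What of the two bonds that become double? The calculation finds C1-C5 with a bond order of 1.45 at the transition state and C3-N4 with a bond order of 1.75.

Where does the charge sit on the two hydrogens? H1 carries a charge of 0.14 e on H1 in the reactant and a charge of -0.03 e on H1 at the transition state. H4 carries a charge of 0.28 e on H4 in the reactant and a charge of 0.15 e on H4 at the transition state.

What marks the structure as a saddle point? It has a single imaginary frequency of 1169i cm-1.

How high is it? The calculation gives a barrier above the reactant that comes to 68.6 kcal/mol. For the whole step it gives a reaction energy that comes to 27.7 kcal/mol. The way back has a 40.9 kcal/mol reverse barrier above the products' complex.

Now the verdicts, item by item. On the barrier: the blind forecast of 72.0 kcal/mol for the barrier was 3.4 kcal/mol too high. On the new bond between the two hydrogens: the blind forecast of 1.02 Å for H1-H4 at the transition state was 0.13 Å too long, which counts as a hit. On the bond from nitrogen to hydrogen: the forecast of 1.35 Å for N4-H4 was 0.06 Å too short, which counts as a hit. On the position of the saddle point: the blind forecast that the transition state would be late holds: this is a late transition state.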